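Which bonds change in `CC(=O)[C:9]#[N+:5][O-:6].CN(C)C(=O)[C:7]#[CH:1]>>CC(=O)[c:9]1[n:5][o:6][cH:1][c:7]1C(=O)N(C)C`, and how high is the barrier of this step?

Two bonds have to be made: C9-C7 and O6-C1. C9 is the carbon of the nitrile oxide, joined to the acetyl group on one side and to N5 on the other, and N5 carries O6. As drawn, N5 bears a formal positive charge and O6 a formal negative one. C7 and C1 are the two carbons of the alkyne: C7 carries the dimethylamide group, and C1 is the end that carries a hydrogen. C9-N5 is drawn as a triple bond in the nitrile oxide and as a ring bond in the product. C7-C1 is likewise drawn as a triple bond in the alkyne and as a ring bond in the product. O6, N5 and C9 form a chain of three atoms, and each end of that chain takes one carbon of the alkyne: O6 joins C1, and C9 joins C7. The drawn product is an isoxazole with a ring of five atoms, running O6, N5, C9, C7, C1 and back to O6. The acetyl group stands on C9 and the dimethylamide group on C7, so the two groups sit on neighbouring ring carbons. C1 keeps its hydrogen and is bonded to O6 in the ring. The product as drawn carries no formal charges. At the saddle point the reacting atoms form a ring of five atoms.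

Each number in a solvent rests on single points at the gas-phase geometries, in electronic energy at B3LYP-D3(BJ)/def2-SVP, and is set against the gas phase; the barrier is counted from the complex of the two partners; up to 0.5 kcal/mol counts as about the same. The calculation gives the step a barrier of 17.6 kcal/mol in the gas phase. With the conductor-like model, acetonitrile lowers the barrier by 0.8 kcal/mol; toluene lowers it by 0.4 kcal/mol: the second counts as about the same as in the gas phase. With SMD, acetonitrile lowers the barrier by 0.5 kcal/mol; toluene leaves it unchanged to the tenth of a kcal/mol: both count as about the same as in the gas phase. The conductor-like model and SMD lie within 0.5 kcal/mol of each other in the barrier, for each solvent. Charges are IAO charges. The labelled atoms are C9, N5 and O6 of the nitrile oxide and C7 and C1 of the alkyne, and the bonds that change at them are the new C9-C7 and O6-C1 and the drawn triple bonds C9-N5 and C7-C1. The labelled atoms bear 0.20 e less charge, whatever its sign, at the transition state than at the reactant end of the path. Of every 100 steps computed alike whose labelled atoms bear over 0.10 e less charge, signs aside, at the transition state, acetonitrile in the conductor-like model lowers the barrier in 31, leaves it about the same in 36 and raises it in 33: this step is one of the 31 with the lower barrier; in SMD acetonitrile leaves this step's barrier about the same.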